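Here is the step: `[Rh+2:2]<-1<-2<-3<-4(<-[c-]5([c]1(C)[c]2([c]4([c]35C)C)C)C)(<-[n:4]1c2c(c(cc1-c1csc[cH:5]1)C(=O)Nc1ccncc1)cnn2C(C)C)[O:6]C(=[O:1])C>>[Rh+2:2]<-1<-2<-3<-4<-5(<-[O:6]=C(C)[OH:1])([c:5]6c(csc6)-c6[n:4]5c5c(c(c6)C(=O)Nc6ccncc6)cnn5C(C)C)<-[c]5(C)[c]1([c]4(C)[c]2(C)[c-]35C)C`. At the far end of the ligand lies a pyridine ring, held through the carbon opposite its nitrogen by the nitrogen of an amide. The origin of both geometries and energies is a neural network potential named OrbMol v2. The amide carbonyl sits on a six-membered ring containing N4, fused to a five-membered ring with two adjacent nitrogens, and an isopropyl group occupies the one next to the ring fusion. Beside N4 stands a thiophene, attached through the carbon next to C5, and N4 lends its electrons to the metal. In the starting complex Rh2 carries pentamethylcyclopentadienyl and acetate. The drawing shows a metalation of an aromatic carbon by rhodium, with the proton passed to a bound carboxylate. By the drawing, Rh2-C5 and H5-O1 form, and C5-H5 breaks. In the drawn end, Rh2, N4, C5 and the two carbons between them make a five-membered ring, and acetic acid stays on the metal through O6.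

How far does C5 stand from the metal before the step begins? At the start C5 is within reach of Rh2, a contact that is not drawn. At the transition state Rh2-C5 comes to 2.21 Å; it is 2.57 Å in the first minimum and 2.03 Å in the second minimum. Does the hydrogen travel in line between its two partners? In the first minimum C5-H5 is 1.09 Å, at the transition state 1.30 Å. H5-O1 is 1.34 Å in the transition structure and 0.99 Å in the second minimum. The angle C5-H5-O1 is 172° at the saddle point. Does the metal keep its hold on N4 as the ring forms? At the saddle point Rh2-N4 stands at 2.20 Å; it is 2.19 Å in the first minimum and 2.18 Å in the second minimum. The angle N4-Rh2-C5 is 76° in the transition structure and 78° in the second minimum. What happens at O6, the oxygen that remains on the metal throughout? In the first minimum Rh2-O6 is 2.06 Å, at the transition state 2.11 Å, in the second minimum 2.18 Å. At the transition state the angle O6-Rh2-C5 comes to 96°.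

OrbMol v2 approximates ωB97M-V/def2-TZVPD; a small network trained at this level on like steps corrected the electronic energies. The system is a cation with one charge, taken without a counterion. Numbers mean gas-phase electronic energy, counted from the starting minimum. The step requires a climb of 5.8 kcal/mol to the saddle point. The barrier rests on one starting conformer. The start is the form with one carboxylate arm free, and the cost of reaching it from the chelate is not counted. The end lies 10.0 kcal/mol below the start. The earlier and later steps of the cycle were not computed. Zero-point energy is not part of the electronic energies, while a hydrogen moves in this step.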